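Study notes, one pair of reactions. The chloro member: `Cl/[CH:5]=[CH:4]/[CH:3]=[CH2:2].N#C/[CH:9]=[CH:6]/Cl>>N#C[C@H:9]1[CH2:2][CH:3]=[CH:4][C@@H:5](Cl)[C@@H:6]1Cl`. The methyl member: `C/[CH:5]=[CH:4]/[CH:3]=[CH2:2].N#C/[CH:9]=[CH:6]/Cl>>C[C@@H:5]1[CH:4]=[CH:3][CH2:2][C@H:9](C#N)[C@H:6]1Cl`. The pair shown is made of two reactions of a single class: from left to right as drawn, a Diels-Alder reaction each time.

One group is swapped: on C5 the chloro member carries a chlorine atom, and the methyl member carries a methyl group. The left-hand side of each reaction has two separate molecules. One is an open chain of four carbons, C2 to C5, with two double bonds and the swapped group on its end carbon C5. The other, shared by both members, has a double bond between C9 and C6, a cyano group on C9 and a chlorine atom on C6. The right-hand side of each reaction is one molecule, a six-membered carbon ring made of C2, C3, C4, C5, C6 and C9. For both members, C2-C9 forms and C5-C6 forms, so the two ends of the chain are joined to the other molecule. C3-C4 rises to a double bond. C2-C3 drops to a single bond, C4-C5 drops to a single bond, and C9-C6 drops to a single bond. The swapped group sits directly on an atom whose bonds change, C5, on both sides: at the end of the chain on the left, and on the ring on the right, where C5 is bonded to C4 and C6.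

Right-hand side less left-hand side, taken between the separate, relaxed molecules of the two sides: that is either member's reaction energy; reaction energies are ranked with their signs, the more negative being the lower, and not ranked at 1.0 kcal/mol or less apart; the four reaction energies are electronic energies, computed for the gas phase; structures are not part of the comparison: reactants and products are those optimised at B3LYP-D3(BJ)/def2-SVP for both levels. At M06-2X/def2-TZVP, -43.7 kcal/mol is computed as the reaction energy of the chloro member, -45.2 kcal/mol as that of the methyl member: a difference of 1.5 kcal/mol, and the methyl member lies lower. The reaction energies at ωB97M-V/def2-TZVP are -46.4 kcal/mol (the chloro member) and -47.6 kcal/mol (the methyl member); the methyl member's reaction energy is the lower of the two, by 1.2 kcal/mol. The difference, the methyl member's reaction energy less the chloro member's, is itself a reaction energy: that of a formal exchange, the methyl member's reaction run forwards and the chloro member's run backwards. The step from M06-2X/def2-TZVP to ωB97M-V/def2-TZVP changes the reaction energy of the chloro member by -2.7 kcal/mol and that of the methyl member by -2.4 kcal/mol; the difference was -1.5 kcal/mol and becomes -1.2 kcal/mol: a change of 0.3 kcal/mol. The count for this class covers 3,579 pairs built from 3,823 reactions: by size, reaction energies shift by 2.6 kcal/mol in the median and differences change by 0.2 kcal/mol; eight in ten differences change by no more than 0.4 kcal/mol; ranking is possible at M06-2X/def2-TZVP for 2,149 pairs: at ωB97M-V/def2-TZVP the ranking comes out the same in 2,058, opposite in none, too close to call in 91; this pair was itself counted. For one more pair from the class, no correction is applied: the difference at M06-2X/def2-TZVP is taken over at ωB97M-V/def2-TZVP, and eight times out of ten that misses by 0.4 kcal/mol or less; the lower member stays the lower in 2,058 of 2,149 pairs that can be ranked; one reaction energy alone shifts by 2.6 kcal/mol in the median, at least double the 0.2 kcal/mol of a difference; the 0.4 kcal/mol reflects how the differences scatter, not how accurate either level is. The rule, applied to this pair, misses by 0.3 kcal/mol, within the 0.4 kcal/mol allowed; at M06-2X/def2-TZVP as at ωB97M-V/def2-TZVP, the lower reaction energy belongs to the methyl member.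

How often such an estimate holds was counted on some computed cases of the class; for further cases it may hold less often.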